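`C1C[C@H:4]([C:1]#[N:3])O1`

Three atoms make up the ring in which the bonds change at the saddle point: C1, N3 and C4. What has to be known about them? The reactant `C1C[C@H:4]([C:1]#[N:3])O1` carries a cyano group on C4, a carbon of the four-membered ring that also holds the oxygen atom. In the product `C1C[C@H:4]([N+:3]#[C-:1])O1` the same two atoms are attached the other way round, with N3 on C4 and with formal charges drawn on N3 and C1. Reading the two structures against each other, C1-C4 breaks and N3-C4 forms. The triple bond between C1 and N3 is drawn the same on both sides, and the oxygen-containing ring keeps all its bonds.

A sceptic then asks where the structures along this path come from. The saddle point and the minima on both sides of it were optimised at B3LYP-D3(BJ)/def2-SVP in the gas phase; each other level named below is a single point on those structures.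

Before any energy is quoted, what does it refer to? Here barriers are counted from the minimum at the reactant end of the path; unless something else is named they are given in electronic energy, in the gas phase, at B3LYP-D3(BJ)/def2-SVP.

Two questions are open. How much of the barrier belongs to the dispersion term? How much does the barrier move when the level is changed?

On the dispersion term the calculation gives a direct answer: at B3LYP-D3(BJ)/def2-SVP, in electronic energy, the D3(BJ) dispersion term moves the barrier, counted from the minimum at the reactant end of the path, by 0.6 kcal/mol, which counts as about the same.

Next comes the other level, and what is wanted is the size and direction of the move. According to the calculation, in electronic energy in the gas phase, the change from B3LYP-D3(BJ)/def2-SVP to M06-2X/def2-TZVP//B3LYP-D3(BJ)/def2-SVP lowers the barrier, counted from the minimum at the reactant end of the path, by 3.2 kcal/mol.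

With the shifts told, how high is the barrier itself at each of the three levels? The calculation finds that with the saddle point and the minima on both sides kept as optimised at B3LYP-D3(BJ)/def2-SVP, the barrier in electronic energy above the minimum at the reactant end of the path in the gas phase comes to 56.9 kcal/mol at B3LYP-D3(BJ)/def2-SVP, 57.5 kcal/mol at B3LYP/def2-SVP and 53.7 kcal/mol at M06-2X/def2-TZVP.

What remains is the energy difference between the cyano form and its rearranged partner. At the geometry's own level the calculation gives a reaction energy in electronic energy between the minima at the two ends of the path at B3LYP-D3(BJ)/def2-SVP in the gas phase that comes to 15.4 kcal/mol. Leaving out the dispersion term gives a reaction energy in electronic energy between the minima at the two ends of the path at B3LYP/def2-SVP//B3LYP-D3(BJ)/def2-SVP in the gas phase that comes to 15.6 kcal/mol. The remaining level gives a reaction energy in electronic energy between the minima at the two ends of the path at M06-2X/def2-TZVP//B3LYP-D3(BJ)/def2-SVP in the gas phase that comes to 15.1 kcal/mol.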